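`C/[N:4]=[N+:7](\C)[N-:5]C.C1CC1[C:9]#[CH:8]>>C[N:4]1[N:7](C)[N:5](C)[C:9](C2CC2)=[CH:8]1`

`C/[N:4]=[N+:7](\C)[N-:5]C.FC(F)(F)[C:9]#[CH:8]>>C[N:4]1[N:7](C)[N:5](C)[C:9](C(F)(F)F)=[CH:8]1`

The two reactions drawn here belong to one class: read from left to right, each is a 1,3-dipolar cycloaddition of an azimine to an alkyne.

In both reactions the azimine is the same molecule: a chain of three nitrogen atoms, N4, N7 and N5, each carrying one methyl group, with a double bond N4-N7, a formal positive charge on N7 and a formal negative charge on N5. The partner in both is a terminal alkyne, whose triple bond C8-C9 has a hydrogen on C8. Two new bonds form, the same in both: N4-C8 and N5-C9. N4-N7 drops to a single bond, C8-C9 becomes a double bond, and the formal charges disappear. No atom leaves. The one group that is changed stands on C9: in the cyclopropyl member it is a three-membered carbon ring, joined through one ring carbon, and in the trifluoromethyl member it is a carbon bearing three fluorine atoms. This group sits directly on C9, an atom of the new bond N5-C9, and next to C8, the atom of the new bond N4-C8. Each product is a neutral five-membered ring of N4, N7, N5, C9 and C8, with its three methyl-bearing nitrogens in a row.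

Which barrier is the lower is said only for gaps over 1.0 kcal/mol; for either member a barrier is the height above the separated molecules; all barriers here are electronic energies in the gas phase; the energies at both levels rest on the geometries optimised at B3LYP-D3(BJ)/def2-SVP.

At B3LYP-D3(BJ)/def2-SVP the barrier is 15.0 kcal/mol for the cyclopropyl member and 14.3 kcal/mol for the trifluoromethyl member, a gap of 0.7 kcal/mol: too close to call.

At B3LYP-D3(BJ)/def2-TZVP one finds a barrier of 19.2 kcal/mol for the cyclopropyl member and of 18.0 kcal/mol for the trifluoromethyl member; between the two lies a gap of 1.2 kcal/mol, the trifluoromethyl member being the lower.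

From B3LYP-D3(BJ)/def2-SVP to B3LYP-D3(BJ)/def2-TZVP the cyclopropyl member's barrier moves by +4.2 kcal/mol and the trifluoromethyl member's by +3.7 kcal/mol; the gap between the two, counted as the trifluoromethyl member's barrier less the cyclopropyl member's, changes from -0.7 kcal/mol to -1.2 kcal/mol, by 0.5 kcal/mol.

For the 532 pairs counted in this class, which 359 reactions make up, a single barrier moves by a median of 5.1 kcal/mol, the gap of a pair by a median of 0.6 kcal/mol, signs left aside; eight of ten gaps stay within 1.4 kcal/mol; where the gap is called at B3LYP-D3(BJ)/def2-SVP, in 355 pairs, the order holds at B3LYP-D3(BJ)/def2-TZVP in 311, turns in none and is too close to call in 44; this pair is among those counted.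

As for a further pair of this class, the gap at B3LYP-D3(BJ)/def2-SVP stands for the gap at B3LYP-D3(BJ)/def2-TZVP, give or take 1.4 kcal/mol in eight cases of ten; against a gap's 0.6 kcal/mol, a barrier's own median move is 5.1 kcal/mol: twice as much or more; these numbers are on the change of level alone, not on how true either level is.

This pair's own move of the gap, 0.5 kcal/mol, lies within the 1.4 kcal/mol that covers eight cases of ten; the order of the two is too close to call at B3LYP-D3(BJ)/def2-SVP and called at B3LYP-D3(BJ)/def2-TZVP, with the trifluoromethyl member the lower.

How often such an estimate holds was counted on some computed cases of the class; for further cases it may hold less often.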